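I start with the drawing: `C[N+:8](=[CH2:3])[N-:9]C(=O)C(F)(F)F.CN(C)[CH:7]=[CH2:6]>>CN(C)[C@H:7]1[CH2:3][N:8](C)[N:9](C(=O)C(F)(F)F)[CH2:6]1`. N8 carries a methyl group and a formal positive charge, and it is double-bonded to C3, a methylene end. Next to N8 stands N9, with a formal negative charge and a trifluoroacetyl group. On the other molecule, C7 carries the dimethylamino group, and C6 is a methylene end.

Two bonds must form: C3-C7 and N9-C6. C3-N8 drops to a single bond. C7-C6 drops to a single bond as well. The drawn product has a five-membered ring made of C3, N8, N9, C6 and C7.

As drawn, from left to right, this step is a 1,3-dipolar cycloaddition of an azomethine imine to an alkene.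

The saddle point has the exo shape. I take its geometry, and the minima on both sides, from B3LYP-D3(BJ)/def2-SVP in gas phase. Every other level is a single point on those structures. Two questions are open. What does each of the other levels do to the barrier? And how high is that barrier at each level?

I fix my convention before I touch an energy: what follows is electronic energy at B3LYP-D3(BJ)/def2-SVP in the gas phase wherever nothing else is named, with each barrier counted from the separated molecules.

I begin with the level that keeps the basis set. From B3LYP-D3(BJ)/def2-SVP to B3LYP/def2-SVP//B3LYP-D3(BJ)/def2-SVP the barrier, counted from the separated molecules, rises by 9.2 kcal/mol; both barriers are in electronic energy in the gas phase. I move on to the level with another functional and another basis set. From B3LYP-D3(BJ)/def2-SVP to PBE0-D3(BJ)/def2-TZVP//B3LYP-D3(BJ)/def2-SVP the barrier, counted from the separated molecules, rises by 3.2 kcal/mol; both barriers are in electronic energy in the gas phase.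

With both shifts settled, I turn to the heights themselves. Level after level on the same structures (the saddle point and the minima on both sides, from B3LYP-D3(BJ)/def2-SVP), the barrier in electronic energy above the separated molecules in the gas phase reads 11.6 kcal/mol at B3LYP-D3(BJ)/def2-SVP, 20.8 kcal/mol at B3LYP/def2-SVP and 14.8 kcal/mol at PBE0-D3(BJ)/def2-TZVP.

Now I look at the two ends of the path. Between the two sides of the drawing, the calculation places a reaction energy of -37.6 kcal/mol between the separate, relaxed molecules of the two sides, in electronic energy at B3LYP-D3(BJ)/def2-SVP in the gas phase. Next on my list comes a reaction energy of -29.0 kcal/mol between the separate, relaxed molecules of the two sides, in electronic energy at B3LYP/def2-SVP//B3LYP-D3(BJ)/def2-SVP in the gas phase. I close the list with a reaction energy of -39.8 kcal/mol between the separate, relaxed molecules of the two sides, in electronic energy at PBE0-D3(BJ)/def2-TZVP//B3LYP-D3(BJ)/def2-SVP in the gas phase.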